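What sits where? Let us draw the methyl member: `C/[N:1]=[CH:7]/[CH:3]=[C:5](/C)[CH3:2]>>C[NH:1]/[CH:7]=[CH:3]\[C:5](C)=[CH2:2]`. N1 carries a methyl group and is joined by a double bond to C7. C7 is joined to C3, C3 by a double bond to C5, and C5 carries the methyl carbon C2, with its hydrogen H2, beside a second methyl group. H2 must leave C2 and land on N1: H2-C2 breaks and H2-N1 forms. C2-C5 rises to a double bond, as does C3-C7, and C5-C3 drops to a single bond, as does C7-N1.

Now the partner: `CC(C)=C/C=N/C1CC1` has this chain too, with a cyclopropyl ring on N1 in place of the methyl group. The one change sits directly on N1, an atom that gains a bond, and neither group belongs to the chain C2-C5-C3-C7-N1.

What will that do to the barrier? The forecaster reasoned that the methyl group would donate through its sigma bond and leave the nitrogen lone pair readier for the migrating hydrogen. The forecaster expected the cyclopropyl group to donate less through that bond, but it should make up for this by spreading developing positive character at nitrogen through its bent ring bonds. The forecaster thought these two influences would be small and opposed, so the two barriers should lie very close together.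

For the energies, unless something else is named, an energy here is an electronic energy at ωB97M-V/def2-TZVP on geometries from B3LYP-D3(BJ)/def2-SVP in the gas phase, and a barrier is counted from the reactant at its lowest located minimum. The blind forecast that the two barriers would come out about the same does not hold: the barrier in electronic energy above the reactant at its lowest located minimum at ωB97M-V/def2-TZVP//B3LYP-D3(BJ)/def2-SVP in the gas phase for the methyl member, 29.2 kcal/mol, is lower than that for the cyclopropyl member, 32.4 kcal/mol. As for the size of the gap, the blind forecast of 0.4 kcal/mol for the gap between the two barriers in electronic energy above the reactant at its lowest located minimum at ωB97M-V/def2-TZVP//B3LYP-D3(BJ)/def2-SVP in the gas phase came out 2.8 kcal/mol too small. In the calculation, the barrier in electronic energy above the reactant at its lowest located minimum at ωB97M-V/def2-TZVP//B3LYP-D3(BJ)/def2-SVP in the gas phase of the methyl member lies 3.2 kcal/mol below that of the cyclopropyl member.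

Now we look at each transition state in turn, and the bond orders are of Wiberg's kind, in the IAO basis and the charges are IAO charges, at B3LYP-D3(BJ)/def2-SVP. The group stands on N1. The bonds to ask about are the two that hold H2. In the methyl member, H2-C2 and H2-N1 are about equally far along at the transition state of the methyl member. Along the path, the transition state is central in both members. We set the two structures side by side at that point, and the two members are about the same in the mean share of their change in bond order that the two forming and breaking bonds have made, the charge on H2, the charge on C2, the charge on N1 and the synchronicity, all at the transition state.

Next we follow the step to its end, the product, `C=C(C)/C=C\NC` for the methyl member and `C=C(C)/C=C\NC1CC1` for the cyclopropyl member. The reaction energy in electronic energy between the reactant and the product, each at its lowest located minimum at ωB97M-V/def2-TZVP//B3LYP-D3(BJ)/def2-SVP in the gas phase for the cyclopropyl member, 5.8 kcal/mol, is higher than that for the methyl member, 3.4 kcal/mol. Finally we return to the barriers, where the barrier in electronic energy above the reactant at its lowest located minimum at B3LYP-D3(BJ)/def2-SVP in the gas phase for the methyl member, 26.0 kcal/mol, is lower than that for the cyclopropyl member, 28.6 kcal/mol.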